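A trimethylsilyl group and a difluoromethyl group sit on reacting atoms in `C[Si](C)(C)[c:9]1c(=O)o[cH:2][cH:4][cH:7]1.FC(F)[C:6]#[CH:8]>>C[Si](C)(C)[C@:9]12C(=O)O[C@H:2]([CH:4]=[CH:7]1)[C:6](C(F)F)=[CH:8]2`. As drawn, from left to right, this step is a Diels-Alder reaction of a 2-pyrone with an alkyne. In the pyrone, C9 carries the trimethylsilyl group and adjoins the lactone carbonyl carbon, while C2 bears a hydrogen and is the ring carbon bound to the lactone oxygen. The double bonds of the ring as drawn are C9-C7 and C4-C2, with the single bond C7-C4 between them, and C9 and C2 are the two ends of this unit. In the alkyne, C6 carries the difluoromethyl group and C8 is the terminal carbon with its hydrogen; the triple bond joins the two. The product side is one bicyclic lactone. Two bonds form: C9-C8 joins the silyl-bearing ring carbon to the terminal alkyne carbon, and C2-C6 joins the oxygen-bearing ring carbon to the carbon with the difluoromethyl group. No bond breaks outright as drawn. C9-C7 drops to a single bond, and C4-C2 drops to a single bond. C7-C4 rises to a double bond. C8-C6 drops from a triple to a double bond. C9 and C2 are saturated bridgehead carbons on the product side, and each is a stereocentre as drawn. Three bridges of two atoms each run between them: C7 and C4, C8 and C6, and the lactone carbonyl carbon with the lactone oxygen. For both reaction energies the reactant side's energy is taken off the product side's: a difference between the separate, relaxed molecules of the two sides; a single level serves throughout, B3LYP-D3(BJ)/def2-SVP in the gas phase, for geometries and harmonic frequencies too; throughout this class two molecules become one; free energies are for ideal gases at 298.15 K, each species at 1 atm. The correction of this step is +17.6 kcal/mol: its reaction energy is -39.4 kcal/mol in electronic energy and -21.8 kcal/mol in free energy. By itself the entropy term is +15.0 kcal/mol: of two molecules' translation and rotation only one molecule's is left in the product; zero-point energy and thermal enthalpy make up the other +2.6 kcal/mol of the correction. Leaving the class aside and counting all 22,021 computed steps in which two molecules become one, none larger than 28 non-hydrogen atoms, the median correction is +18.1 kcal/mol, four in five from +16.1 kcal/mol to +19.7 kcal/mol; for a similar step of a class not counted here: add 18.1 kcal/mol to its electronic reaction energy; margin 2.0 kcal/mol. The margin is too narrow for some kinds of joining, though, whose correction is only about 15 kcal/mol. Among 389 counted steps of this class the median correction is +18.1 kcal/mol; +16.6 kcal/mol to +18.9 kcal/mol holds four in five; the step told here stands inside that range. To estimate the reaction energy in free energy of a further step of this class, add 18.1 kcal/mol to its electronic reaction energy and allow 1.5 kcal/mol, that range's farthest reach from its median; such a margin covers the correction alone and says nothing of how accurate either reaction energy is. Here the rule by the count of molecules yields -21.3 kcal/mol and the calculation -21.8 kcal/mol: a gap of 0.5 kcal/mol, inside that rule's margin of 2.0 kcal/mol. The class's rule on this step: -39.4 kcal/mol plus 18.1 kcal/mol gives -21.3 kcal/mol, 0.5 kcal/mol from the computed -21.8 kcal/mol, inside the class's margin of 1.5 kcal/mol; here the two rules come equally near.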